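What the forecaster could not see was any number from the calculation: no energy, no distance. It did have the step as drawn, `[CH:9]#[N+:7][CH2-:3].C[C:1]#[C:8]C(F)F>>C[C:1]1=[C:8](C(F)F)[CH2:3][N:7]=[CH:9]1`. As drawn, from left to right, this step is a 1,3-dipolar cycloaddition of a nitrile ylide to an alkyne. Partner A is `[CH:9]#[N+:7][CH2-:3]`, which bears C3, N7 and C9, and partner B is `C[C:1]#[C:8]C(F)F`, which bears C1 and C8.

Read off the drawing, partner A is a chain of three heavy atoms, with a formal plus charge on N7 and a formal minus charge on C3. Partner B is an alkyne with a methyl group on C1 and a difluoromethyl group on C8. Two bonds form, C9-C1 and C3-C8. The product ring has five atoms.

The forecaster reasoned that an unsubstituted partner A would be very reactive. It reasoned that the filled orbital of partner A would give electrons to the empty orbital of partner B. The forecaster argued that the difluoromethyl group would strengthen this donation and keep the barrier from the complex down. It expected the substituents on both alkyne carbons to push that barrier up again somewhat. The forecaster thought that the difluoromethyl group would pull electron density from C8 and make it the natural target for C3, but was probably mistaken, as such a group usually makes the far alkyne carbon, here C1, the more electrophilic one. It expected C3-C8 to be short at the transition state and expected C9-C1 to be long. The forecaster reasoned that a strongly exothermic step should have an early transition state, close to the two partners.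

Now the energies. Unless the sentence names something else, read every energy as electronic energy at ωB97M-V/def2-TZVP on geometries from B3LYP-D3(BJ)/def2-SVP in the gas phase and every barrier as measured from the complex of the two partners. The height of the climb is the first question, and the calculation gives an 11.4 kcal/mol barrier above the complex of the two partners, in electronic energy at ωB97M-V/def2-TZVP//B3LYP-D3(BJ)/def2-SVP in the gas phase. The blind forecast of 11.0 kcal/mol for the barrier in electronic energy above the complex of the two partners at ωB97M-V/def2-TZVP//B3LYP-D3(BJ)/def2-SVP in the gas phase was 0.4 kcal/mol too low, which counts as a hit. Next comes a reaction energy of -91.5 kcal/mol between the minima at the two ends of the path, in electronic energy at ωB97M-V/def2-TZVP//B3LYP-D3(BJ)/def2-SVP in the gas phase.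

On to the geometry, starting from the product, where the optimised structure has C9-C1 measuring 1.48 Å at the product end of the path and C3-C8 measuring 1.51 Å. Back at the saddle point of the path, the calculation has C9-C1 measuring 2.45 Å at the transition state. The forecast of 2.70 Å for C9-C1 was 0.25 Å too long. For the second new bond, the optimised structure shows C3-C8 measuring 2.49 Å. The forecast of 2.25 Å for C3-C8 was 0.24 Å too short. Side by side, C3-C8 at the transition state, 2.49 Å, is longer than C9-C1, 2.45 Å.

How far have the bonds come? Here the bond orders are of Wiberg's kind, in the IAO basis and the charges are IAO charges, at B3LYP-D3(BJ)/def2-SVP. The two new bonds carry a C9-C1 bond order of 0.21 at the transition state and a C3-C8 bond order of 0.18. Two bonds already present in the partners carry a C1-C8 bond order of 2.56 and an N7-C3 bond order of 1.50. On average the two forming bonds stand at 19% of their change in bond order, with a synchronicity of 0.97 at the transition state. At the transition state, C9-C1 and C3-C8 are about equally far along. Along the path the bonds change in one stage. That leaves the look of the transition state: the blind forecast that the transition state would be early holds: this is an early transition state.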